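The forecaster could see the structures and the bonds that change, and it knew the level and the medium. The reaction stands as `N#[C:1][C:5](=O)[N:7](N)[C:2]#N>>N#[C:1][C:2]#N.N[N:7]=[C:5]=O`. It could see no number of the calculation, neither an energy nor a distance.

What does the drawing itself say? C5 carries the carbonyl oxygen and has two further neighbours, the cyano carbon C1 and the nitrogen N7. N7 carries an amino group and a second cyano group, attached through its carbon C2. The new bond C2-C1 forms, while C5-C1 and N7-C2 break. The two cyano groups leave as one molecule, `N#[C:1][C:2]#N`. The other product is `N[N:7]=[C:5]=O`. N7-C5 rises to a double bond. The reacting atoms C1, C5, N7 and C2 form a ring of four atoms at the transition state.

What barrier should such a shift have? The forecaster judged a four-centre arrangement of this kind to be electronically disfavoured. It reasoned that the migrating cyano group would be an excellent leaving group and could carry negative charge. It thought the nitrogen with its amino group and the carbonyl oxygen should stabilize the positive character developing on C5 and N7. It expected the release of two small, stable molecules to help the step along. The forecaster concluded that these opposing influences would fix the barrier of this unimolecular step.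

And the geometry? The forecaster expected C5-C1 to be stretched from a normal single bond at the transition state. It expected C2-C1 to be still fairly long, since cyanide-like fragments should interact at long range. It pictured both partial bonds as intermediate, so it concluded that the transition state would be central.

The energies come next. On these, barriers are counted from the minimum at the reactant end of the path; unless something else is named they are given in electronic energy, in the gas phase, at ωB97M-V/def2-TZVP//B3LYP-D3(BJ)/def2-SVP. The step as a whole carries a reaction energy in electronic energy between the minima at the two ends of the path at ωB97M-V/def2-TZVP//B3LYP-D3(BJ)/def2-SVP in the gas phase that comes to 8.6 kcal/mol. The calculation gives a 67.8 kcal/mol barrier in electronic energy above the minimum at the reactant end of the path at ωB97M-V/def2-TZVP//B3LYP-D3(BJ)/def2-SVP in the gas phase. The blind forecast of 43.0 kcal/mol for the barrier in electronic energy above the minimum at the reactant end of the path at ωB97M-V/def2-TZVP//B3LYP-D3(BJ)/def2-SVP in the gas phase was 24.8 kcal/mol too low.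

Where do the atoms stand at the saddle point? The two cyano carbons end up bonded to each other in the product. The finished molecule has a C2-C1 distance of 1.39 Å at the product end of the path, and the optimised saddle point has a C2-C1 distance of 1.55 Å at the transition state. The forecast of 2.05 Å for C2-C1 was 0.50 Å too long.

Next comes the bond that breaks at the carbonyl carbon. The path opens with a C5-C1 distance of 1.47 Å at the reactant end of the path, and the optimised structure shows a C5-C1 distance of 2.24 Å at the transition state. The forecast of 1.90 Å for C5-C1 was 0.34 Å too short.

The remaining bond to go is the one between N7 and C2. The calculation sets an N7-C2 distance of 1.35 Å at the reactant end of the path beside an N7-C2 distance of 1.51 Å at the transition state.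

What do the two cyano carbons carry on the way? The next questions concern charges and bond orders, and charges are IAO charges and bond orders are Wiberg bond orders in the IAO basis, at B3LYP-D3(BJ)/def2-SVP. C1 is the atom that changes partner, and the calculation pairs C1 with a charge of 0.07 e at the reactant end of the path with C1 with a charge of -0.02 e at the transition state. The atom that receives it pairs C2 with a charge of 0.17 e at the reactant end of the path with C2 with a charge of 0.12 e at the transition state.

How far has each bond come at the saddle point? The optimised structure has C2-C1 with a bond order of 0.83, C5-C1 with a bond order of 0.16 and N7-C2 with a bond order of 0.77. The ring also holds N7-C5 with a bond order of 1.39. C2-C1 has made 73% of its change in bond order; C5-C1 has made 83% of its change in bond order; N7-C2 has made 32% of its change in bond order. At the transition state, C5-C1 is further along than N7-C2, and along the path C5-C1 changes before N7-C2. The path runs in one stage, with a synchronicity of 0.76 at the transition state. The three forming and breaking bonds have made 63% of their change in bond order on average at the transition state. The blind forecast that the transition state would be central does not hold: this is a late transition state.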